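`C[CH:7]1C[N:2]=[C:4](N)[O:5]1`

Two bonds carry this step: C7-H7 breaks and N2-H7 forms. In the reactant `C[CH:7]1C[N:2]=[C:4](N)[O:5]1`, C7 is a ring carbon that bears a methyl group and H7 and is bonded to the ring oxygen O5. O5 is bonded to C4, C4 bears an amino group outside the ring, and C4 is drawn with a double bond to N2. A methylene group links N2 back to C7 and closes the five-membered ring. In the product `C[C-:7]1C[NH+:2]=[C:4](N)[O:5]1`, the former H7 stands on N2, which now has a formal positive charge, and C7 is left with a formal negative charge. The molecule stays neutral as a whole, and the ring skeleton is drawn unchanged. At the saddle point the reacting atoms form a ring of four atoms. The geometries of the saddle point and of the minima on both sides were optimised at B3LYP-D3(BJ)/def2-SVP; the other levels are single points on these structures. How high is the climb that moves H7 across the ring and separates the two charges? As a convention, what follows is electronic energy at B3LYP-D3(BJ)/def2-SVP in the gas phase wherever nothing else is named, with each barrier counted from the minimum at the reactant end of the path. For the hydrogen shift the calculation gives a barrier of 79.2 kcal/mol in electronic energy above the minimum at the reactant end of the path at B3LYP-D3(BJ)/def2-SVP in the gas phase. The energy of the charge-separated product is the next question, and the calculation gives a reaction energy of 61.7 kcal/mol in electronic energy between the minima at the two ends of the path at B3LYP-D3(BJ)/def2-SVP in the gas phase. How far do these two numbers move when the level changes? The same functional is taken next, and the calculation gives a barrier of 79.2 kcal/mol in electronic energy above the minimum at the reactant end of the path at B3LYP/def2-SVP//B3LYP-D3(BJ)/def2-SVP in the gas phase. By the calculation, going from B3LYP-D3(BJ)/def2-SVP to B3LYP/def2-SVP//B3LYP-D3(BJ)/def2-SVP, in electronic energy in the gas phase, moves the barrier, counted from the minimum at the reactant end of the path, by 0.0 kcal/mol, which counts as about the same. For the product side it yields a reaction energy of 61.7 kcal/mol in electronic energy between the minima at the two ends of the path at B3LYP/def2-SVP//B3LYP-D3(BJ)/def2-SVP in the gas phase. Then comes the other functional with its own basis set, where the calculation gives a barrier of 80.8 kcal/mol in electronic energy above the minimum at the reactant end of the path at ωB97M-V/def2-TZVP//B3LYP-D3(BJ)/def2-SVP in the gas phase. For this saddle point the calculation finds that going from B3LYP-D3(BJ)/def2-SVP to ωB97M-V/def2-TZVP//B3LYP-D3(BJ)/def2-SVP, in electronic energy in the gas phase, raises the barrier, counted from the minimum at the reactant end of the path, by 1.6 kcal/mol. The product end of the path is given as a reaction energy of 62.6 kcal/mol in electronic energy between the minima at the two ends of the path at ωB97M-V/def2-TZVP//B3LYP-D3(BJ)/def2-SVP in the gas phase.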